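`N#C[C:5]([CH:9]=[CH2:1])=[CH2:8].C[C:2](c1ccccc1)=[S:6]>>C[C@@:2]1(c2ccccc2)[CH2:8][C:5](C#N)=[CH:9][CH2:1][S:6]1`

`C[C:5]([CH:9]=[CH2:1])=[CH2:8].C[C:2](c1ccccc1)=[S:6]>>C[C:5]1=[CH:9][CH2:1][S:6][C@@:2](C)(c2ccccc2)[CH2:8]1`

The pair shown is made of two reactions of a single class: each time, from left to right as drawn, a hetero-Diels-Alder reaction of a diene with a thiocarbonyl compound.

One group separates these two reactions: the cyano member has a cyano group on C5, and the methyl member has a methyl group there. On the left-hand side of each reaction stand two molecules. One is the open-chain diene, the four-carbon run C1, C9, C5, C8, with double bonds at C9-C1 and C8-C5 and the changed group on C5. The other, shared by both members, is the thiocarbonyl compound, with a double bond at C2-S6 and a methyl and a phenyl on C2. On the right-hand side of each reaction stands one molecule, a six-membered ring of S6, C2, C8, C5, C9 and C1. It has two bonds that the left-hand side lacks: C8-C2 forms, joining one end of the diene to the thiocarbonyl carbon, and C1-S6 forms, joining the other end to sulfur. C2-S6 drops to a single bond, C8-C5 drops to a single bond, C9-C1 drops to a single bond, and C5-C9 rises to a double bond, the one double bond in the ring. The changed group stands on C5 on both sides, an atom whose bonds change, though neither new bond reaches C5: C5 is next to C8, which takes the new bond to C2. In the ring, C5 lies opposite S6 and carries the group at one end of the new double bond.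

The four numbers rest on the structures optimised in the gas phase; lower means further towards the negative; at 1.0 kcal/mol or less apart, two reaction energies are too close to call; the four reaction energies are electronic energies, computed at B3LYP-D3(BJ)/def2-SVP; both reaction energies are defined alike: the difference between the separate, relaxed molecules of the two sides, with the left-hand side subtracted. In the gas phase the cyano member shows a reaction energy of -37.0 kcal/mol, the methyl member one of -35.3 kcal/mol: the cyano member is lower in reaction energy by 1.7 kcal/mol. For the reaction energy in a conductor-like polarizable continuum model of acetonitrile the calculation returns -35.8 kcal/mol for the cyano member and -33.9 kcal/mol for the methyl member: a difference of 1.9 kcal/mol, and the cyano member lies lower. The difference, the methyl member's reaction energy less the cyano member's, is what a formal exchange would cost or give: the methyl member's reaction forwards together with the cyano member's backwards. Putting the conductor-like model of acetonitrile in place of the gas phase shifts the cyano member's reaction energy by +1.2 kcal/mol and the methyl member's by +1.4 kcal/mol; the difference reads +1.7 kcal/mol in the gas phase and +1.9 kcal/mol in the conductor-like model of acetonitrile and so changes by 0.2 kcal/mol. From 54 reactions of this class 32 pairs were formed and counted: a reaction energy shifts by 1.5 kcal/mol in the median, a difference by 0.2 kcal/mol (sizes only); eight in ten differences change by 0.5 kcal/mol at most; 26 pairs can be ranked in the gas phase, and in the conductor-like model of acetonitrile the ranking is unchanged in 26, reversed in none and lost, as too close, in none; this pair was itself counted for the class. If a pair is a new one of this class, the difference in the conductor-like model of acetonitrile can be put equal to the one in the gas phase, a rule that is off by 0.5 kcal/mol or less eight times out of ten; the lower member stays the lower in 26 of 26 pairs that can be ranked; single reaction energies are shifted at least twice as much, 1.5 kcal/mol against 0.2 kcal/mol in the median; agreement between the two settings is counted; the accuracy of the continuum model is a separate matter. For this pair the rule is off by 0.2 kcal/mol, a miss within the 0.5 kcal/mol that covers eight pairs in ten; the cyano member stays the lower member, in the gas phase and in the conductor-like model of acetonitrile.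

How often such an estimate holds was counted on some computed cases of the class; for further cases it may hold less often.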